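Which bonds have to change in `C[BH-:5](C)[O+:1]=[CH:4]C1CCC1>>C[B:5](C)[O:1][CH2:4]C1CCC1`, and how far does the barrier of this step depend on the kind of calculation?

H5-C4 has to form and B5-H5 has to break. As drawn, from left to right, this step is a hydride shift from boron to carbon in the Lewis adduct of a borane and a carbonyl compound.

Take the reactant atom by atom. B5 carries four groups as drawn: two methyl groups, H5 and O1. It also bears the formal negative charge. O1 bears the formal positive charge, and it is bound to B5 by a single bond and to C4 by a double bond. Besides O1, C4 carries one hydrogen of its own and a cyclobutane ring, joined through one ring carbon. That ring has four carbon atoms, and none of its bonds changes in this step. The two methyl groups also stay where they are, on B5.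

So the atom that changes partners is H5, which starts on B5 and ends on C4, and these two atoms are both bound to O1. In the same step C4-O1 drops to a single bond. B5 and O1 are joined by a single line on both sides of the drawing.

What is new in the product is the H5-C4 bond. C4 now bears two hydrogens, the ring and a single bond to O1. B5 has lost its hydrogen and bears two methyl groups and O1, three bonds where it had four. O1 has two single bonds, and both formal charges are gone.

On geometries from B3LYP-D3(BJ)/def2-SVP throughout: electronic energies in the gas phase, with barriers from the reactant at its lowest located minimum. At B3LYP/def2-SVP this step's barrier is 13.6 kcal/mol, at B3LYP-D3(BJ)/def2-SVP 12.6 kcal/mol: a move by -1.0 kcal/mol. That move has a median of -1.0 kcal/mol in its class (120 steps computed alike) and runs from -1.9 kcal/mol to -0.5 kcal/mol in eight of ten: this step lies inside that span. A next step of this class computed alike: its barrier at B3LYP/def2-SVP plus the class's median, give or take 0.9 kcal/mol, is what to expect at B3LYP-D3(BJ)/def2-SVP: it held in eight of ten or more of these steps. For this step the sum is 12.6 kcal/mol and the barrier at B3LYP-D3(BJ)/def2-SVP 12.6 kcal/mol: 0.0 kcal/mol apart, within the allowance; with nothing added the two barriers lie 1.0 kcal/mol apart; this step is one of the 120 steps counted.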